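Start with the bonds that have to be made and broken, and read them off the reaction as drawn: `C/[CH:9]=[N+:1](/C)[O-:7].C[C:6]#[C:5]Br>>C[C@H:9]1[N:1](C)[O:7][C:5](Br)=[C:6]1C`. As drawn, from left to right, this step is a 1,3-dipolar cycloaddition of a nitrone to an alkyne.

What do you have on the left? Two molecules. The nitrone, `C/[CH:9]=[N+:1](/C)[O-:7]`, offers you a chain of three atoms, C9, N1 and O7. C9 is double-bonded to N1, N1 carries the formal positive charge, and O7 carries the formal negative charge. The alkyne, `C[C:6]#[C:5]Br`, has its triple bond between C6 and C5.

Which bonds are new? There are two. C9-C6 forms, joining the carbon end of the nitrone to one alkyne carbon, and O7-C5 forms, joining the oxygen end to the other.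

Does anything break outright? As drawn, nothing does. C9-N1 drops to a single bond. C6-C5 goes from a triple bond to a double bond. N1-O7 is drawn as a single bond on both sides, and the formal charges on N1 and O7 are gone in the product.

Now, what sits on the reacting atoms? Go round them one at a time. C9 carries one hydrogen and one methyl group. N1 carries a methyl group. O7 carries nothing beyond its bond to N1. C6 carries a methyl group, and C5 carries a bromine atom, so the two ends of the alkyne differ. Which end goes where? As drawn, the methyl-bearing C6 meets C9, and the bromine-bearing C5 meets O7.

What do you get on the right? Look at `C[C@H:9]1[N:1](C)[O:7][C:5](Br)=[C:6]1C`. Walk round its ring and you pass C9, N1, O7, C5 and C6, then back to C9: five atoms, with one double bond, between C5 and C6. The bromine atom stays on C5, right next to O7. The methyl group stays on C6, right next to C9. C9 now has four different neighbours, hydrogen, a methyl group, N1 and C6, and it is drawn as a stereocentre.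

At the saddle point of this step, C9, N1, O7, C5 and C6 form a ring of five atoms, and from there the path was followed down to both ends.

Counted from the complex of the two partners, the energies are electronic, at B3LYP-D3(BJ)/def2-SVP in the gas phase; how far a bond has come is measured by the share made of its change in Wiberg bond order from end to end of the path. The step has a barrier of 16.2 kcal/mol and a reaction energy of -45.1 kcal/mol. The saddle point has C9-C6 at 2.27 Å (bond order 0.29) and O7-C5 at 2.13 Å (bond order 0.29). 29%: so far, on the mean, the two forming bonds have come at the saddle point; over 223 steps of the class, computed alike, the median is 31%, and the middle eight tenths run from 28% to 33%: this step lies at the lower edge of that span, within a point of its end. These steps split at their median reaction energy, -43.3 kcal/mol: the more downhill half has its saddle points at a median of 29%, the other half at 32%: in this class the bonds have come less far at the saddle points of the more downhill steps; this step is of the more downhill half. Three classes computed alike, in the order of their median reaction energies, each with that median and with the median of how far the bonds have come at its saddle points: this step's class, 223 steps: -43.3 kcal/mol, 31%; a 6 pi electrocyclic ring closure, 174 steps: -22.7 kcal/mol, 40%; a Nazarov cyclisation, 34 steps: -2.8 kcal/mol, 45%. Within 3 points of the median of this step's class: there lie eight of ten or more of its steps, and so much a next step of the class has to allow for; less far the more downhill that next step is.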